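`C/[C:3]([CH3:4])=[CH:2]/[CH:8]=[N:7]/C1CC1>>C[C:3](=[CH2:4])/[CH:2]=[CH:8]\[NH:7]C1CC1`

`C/[C:3]([CH3:4])=[CH:2]/[CH:8]=[N:7]/C(F)(F)F>>C[C:3](=[CH2:4])/[CH:2]=[CH:8]\[NH:7]C(F)(F)F`

Each of the two reactions drawn here, read from left to right, is a [1,5] sigmatropic shift of hydrogen from a methyl group, cis to the imine carbon and facing the lone pair of nitrogen, to the nitrogen of a 1-azadiene, giving a dienamine.

Both reactions share the same carbon frame and the same transfer of one hydrogen atom. Each reactant is an imine conjugated with a carbon-carbon double bond: C3 carries two methyl groups, one of them C4, and is double-bonded to C2; C2 is joined by a single bond to C8, and C8 is double-bonded to N7. In the cyclopropyl member and the trifluoromethyl member alike, the H4-C4 bond breaks and the H4-N7 bond forms. The drawn double bonds shift in the same step: C4-C3 rises to a double bond, C3-C2 drops to a single bond, C2-C8 rises to a double bond, and C8-N7 drops to a single bond. The one group that is changed is bonded directly to N7, an atom that gains a bond. In the cyclopropyl member this group is a saturated ring of three carbon atoms, attached through one ring carbon. In the trifluoromethyl member it is a single carbon bearing three fluorine atoms. Each product has C4 as a terminal methylene group on C3, and N7 bonded to C8, the former H4 and the changed group.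

The geometries come from B3LYP-D3(BJ)/def2-SVP for both kinds of energy, the harmonic frequencies from the same level; either member's barrier starts from the reactant at its lowest located minimum; no lower barrier is named where the two lie within 1.0 kcal/mol; every barrier below is computed at B3LYP-D3(BJ)/def2-SVP in the gas phase; a zero-point-corrected energy holds the electronic energy and the zero-point energy of the harmonic vibrations. The barriers in electronic energy are 28.6 kcal/mol for the cyclopropyl member and 27.6 kcal/mol for the trifluoromethyl member; at 1.0 kcal/mol apart the two are too close to call. In the zero-point-corrected energy the calculation gives 25.9 kcal/mol for the cyclopropyl member and 24.6 kcal/mol for the trifluoromethyl member, a gap of 1.3 kcal/mol with the trifluoromethyl member as the lower. The cyclopropyl member's barrier moves by -2.7 kcal/mol from electronic energy to the zero-point-corrected energy, the trifluoromethyl member's by -3.0 kcal/mol; the trifluoromethyl member's barrier less the cyclopropyl member's makes a gap of -1.0 kcal/mol before the change and of -1.3 kcal/mol after, a move of 0.3 kcal/mol. For the 59 pairs counted in this class, which 47 reactions make up, a gap moves by 0.1 kcal/mol in the median where a barrier moves by 2.8 kcal/mol (sizes alone), and by 0.2 kcal/mol or less in eight pairs of ten; 44 of the pairs have a gap that is called in electronic energy: in the zero-point-corrected energy the order is kept in 43 of these, turned round in none and too close to call in 1; the count holds this pair too. Should a further pair of this class come up, the gap in electronic energy stands for the gap in the zero-point-corrected energy, give or take 0.2 kcal/mol in eight cases of ten; a single barrier is another matter: its median move, 2.8 kcal/mol, is at least twice the gap's, 0.1 kcal/mol; these numbers are on the change of the kind of energy alone, not on how true the harmonic treatment is. Worked on this pair: a move of 0.3 kcal/mol, beyond the 0.2 kcal/mol that eight of ten keep; too close to call in electronic energy, the pair's order is called in the zero-point-corrected energy: the trifluoromethyl member has the lower barrier.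

How often such an estimate holds was counted on some computed cases of the class; for further cases it may hold less often.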